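Start with what is drawn. The reactant `C#[C:2][CH:8](N)[C:3](N)=[O:4]` has a saturated carbon, C8, that carries three groups: an ethynyl group attached through C2, an amino group, and a primary amide whose carbonyl carbon is C3 and whose oxygen is O4. The product `C#[C:2][O:4]/[C:3](N)=[CH:8]/N` has the ethynyl group on oxygen. C2-O4 forms and C8-C2 breaks. In the drawings C8-C3 rises to a double bond and C3-O4 drops to a single bond. C8 keeps its amino group and C3 keeps its nitrogen, so the amide ends as an alkene with an amino group at each end and an alkynyl ether on O4. The four atoms C2, C8, C3 and O4 make up the ring of the transition state.

What would one expect from these drawings alone? The forecaster reasoned that the ethynyl carbon would have to stay partly bonded to both C8 and O4 as it crosses over C3. It thought that the pi system of the alkyne should help the migrating carbon do this. It also expected the amino group on C8 and the amide nitrogen on C3 to support the charges that would develop. Even so, the forecaster judged a thermal shift of a carbon group through so small a ring to be an unfavourable event and expected a very high barrier. The forecaster pictured a bridged geometry in which making and breaking would be coupled, so that neither bond should run in front of the other. It expected the saddle point to be central. No intermediate was expected, and the forecaster pictured one continuous event from reactant to product.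

Now the path itself, from the reactant end. Two conventions are needed: barriers are counted from the minimum at the reactant end of the path; unless something else is named they are given in electronic energy, in the gas phase, at B3LYP-D3(BJ)/def2-SVP, and charges are IAO charges and bond orders are Wiberg bond orders in the IAO basis.

The thing to watch on the way up is how close O4 has come to the ethynyl carbon while C8 still has it: at 26% of the stretch of the path in which the bonds change the electronic energy at B3LYP-D3(BJ)/def2-SVP in the gas phase is 59.9 kcal/mol above the minimum at the reactant end of the path, with C2-O4 at 1.84 Å (bond order 0.28), C8-C2 at 1.61 Å (0.92).

Next, look beyond the top of the hill, on the product side, at the same two bonds: at 76% of that stretch the energy is 82.8 kcal/mol, with C2-O4 at 1.41 Å (bond order 0.93), C8-C2 at 2.02 Å (0.33).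

Between these two points lies the saddle point, and the transition state comes at 67% of the stretch of the path in which the bonds change. There, at the transition state, C8-C2 is less advanced than C2-O4. On the location of the saddle point, the blind forecast that the transition state would be central does not hold: judged by how far the bond changes have come, the transition state is late.

How do the two bonds share out the journey? The new bond can be timed: C2-O4 reaches half of its change at 46% of the stretch of the path in which the bonds change. For the old bond, C8-C2 reaches half of its change at 65% of that stretch. As to the sequence, the blind forecast that the two bonds would change together along the path does not hold: along the path C2-O4 changes before C8-C2. The forecast that the path would run in one stage holds: along the path the bonds change in one stage.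

That leaves the height of the hill. The top of this path corresponds to a barrier of 84.7 kcal/mol in electronic energy above the minimum at the reactant end of the path at B3LYP-D3(BJ)/def2-SVP in the gas phase. A second energy evaluation on the same geometries comes to a barrier of 86.8 kcal/mol in electronic energy above the minimum at the reactant end of the path at ωB97M-V/def2-TZVP//B3LYP-D3(BJ)/def2-SVP in the gas phase. Concerning the height, the blind forecast of 60.0 kcal/mol for the barrier in electronic energy above the minimum at the reactant end of the path at B3LYP-D3(BJ)/def2-SVP in the gas phase came out 24.7 kcal/mol too low.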